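`[CH:4]#[N+:9][NH-:1].C[C@@H](C(F)(F)F)[CH:8]=[O:7]`

The bonds to be made, C4-O7 and N1-C8, and the multiple bonds that each give up one bond, C4-N9 and O7-C8, are all labelled in `[CH:4]#[N+:9][NH-:1].C[C@@H](C(F)(F)F)[CH:8]=[O:7]>>C[C@@H](C(F)(F)F)[C@@H:8]1[NH:1][N:9]=[CH:4][O:7]1`. As drawn, from left to right, this step is a 1,3-dipolar cycloaddition of a nitrile imine to a carbonyl group.

What does each partner bring to these bonds? The nitrile imine `[CH:4]#[N+:9][NH-:1]` is a chain of three heavy atoms. C4 bears one hydrogen and a triple bond to N9. N9 carries the formal positive charge and a single bond to N1, and N1 bears one hydrogen and the formal negative charge.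

The carbonyl partner `C[C@@H](C(F)(F)F)[CH:8]=[O:7]` is an aldehyde. C8 bears one hydrogen and a double bond to O7. C8 is also joined to a stereocentre carbon that holds a methyl group, a trifluoromethyl group and a hydrogen.

Which atoms meet? C4, at one end of the nitrile imine, meets O7, and N1, at the other end, meets C8. At the saddle point the reacting atoms, C4, O7, C8, N1 and N9, form a ring of five atoms.

What happens to the multiple bonds? C4-N9 drops to a double bond and O7-C8 drops to a single bond. Every pair of atoms bonded in the reactants stays bonded.

What is new in `C[C@@H](C(F)(F)F)[C@@H:8]1[NH:1][N:9]=[CH:4][O:7]1`? The new bonds C4-O7 and N1-C8 close a neutral five-membered ring. O7 now bridges C4 and C8, N1 bears its hydrogen and a bond to C8, and C8 has become a new stereocentre.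

Both barriers are electronic energies in the gas phase, counted from the separated molecules, on geometries from B3LYP-D3(BJ)/def2-SVP. The barrier of this step: 8.2 kcal/mol at B3LYP/def2-SVP; 3.1 kcal/mol at B3LYP-D3(BJ)/def2-SVP; the move, -5.1 kcal/mol. Of its class 35 steps are computed alike: for them that move has a median of -6.5 kcal/mol, and eight of ten lie between -8.2 kcal/mol and -4.3 kcal/mol: this step lies inside that span. A next step of this class computed alike: its barrier at B3LYP/def2-SVP plus the class's median, give or take 2.2 kcal/mol, is what to expect at B3LYP-D3(BJ)/def2-SVP: it held in eight of ten or more of these steps. For this step the sum is 1.7 kcal/mol and the barrier at B3LYP-D3(BJ)/def2-SVP 3.1 kcal/mol: 1.4 kcal/mol apart, within the allowance; taken as it is, the barrier at B3LYP/def2-SVP misses that at B3LYP-D3(BJ)/def2-SVP by 5.1 kcal/mol; this step is one of the 35 steps counted.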